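`C[C:7](O)([CH:6]=[O:9])[NH:8]N.[OH2:2]`

On seeing the structures the forecaster thought that the hydrazino group would migrate from C7 to the aldehyde carbon C6 and that water would add across the system.

What do the drawings show? Partner A is `C[C:7](O)([CH:6]=[O:9])[NH:8]N`, which bears C6, C7, N8 and O9, and partner B is `[OH2:2]`, which bears O2 and H2. C7 carries a methyl group, a hydroxyl group, N8 and C6, and C6 is doubly bonded to O9. In the product C7 carries the methyl group and two hydroxyl groups, and C6 carries N8 and a hydroxyl group built on O9. Three bonds form, C6-N8, O9-H2 and C7-O2. Two break, O2-H2 and C7-N8, and C6-O9 drops to a single bond.

How hard should this step be? The forecaster judged a bridged migration of nitrogen between neighbouring carbons to be expensive. It reasoned that N8 would lose its bonding to C7 before C6 had built a full bond to it. It also argued that the carbonyl pi bond would have to be disrupted in the same motion. Water should help by relaying the proton and by supplying the oxygen for C7, but the forecaster concluded that the cost of breaking both bonds would remain. It expected that cost to set the barrier.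

Where should the atoms stand at the saddle point? The forecaster pictured N8 roughly midway between C6 and C7, and it assumed a bridging distance for C6-N8. The forecaster reasoned that C7-O2 should be somewhat shorter, since the water oxygen would have to be well engaged in support of the departing nitrogen. Bond formation and bond breaking should be roughly balanced, and the forecaster concluded that the transition state should sit centrally.

How high is the climb? The level is ωB97M-V/def2-TZVP//B3LYP-D3(BJ)/def2-SVP in the gas phase and the energies are given in electronic energy, unless something else is named; a barrier is counted from the separated molecules. Keeping the structures of the saddle point and of the minima on both sides as B3LYP-D3(BJ)/def2-SVP gave them, the barrier in electronic energy above the separated molecules in the gas phase is 32.9 kcal/mol at B3LYP-D3(BJ)/def2-SVP, 40.3 kcal/mol at M06-2X/def2-TZVP and 39.7 kcal/mol at ωB97M-V/def2-TZVP. The blind forecast of 46.0 kcal/mol for the barrier in electronic energy above the separated molecules at ωB97M-V/def2-TZVP//B3LYP-D3(BJ)/def2-SVP in the gas phase came out 6.3 kcal/mol too high.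

What does the saddle point look like? At the transition state the reacting atoms form a ring of six atoms. The calculation characterises this structure by a single imaginary frequency of 213i cm-1. The optimised saddle point has C6-N8 measuring 1.51 Å at the transition state. The forecast of 2.05 Å for C6-N8 came out 0.54 Å too long. At C7 the oxygen of partner B comes in with C7-O2 measuring 2.36 Å. The forecast of 1.95 Å for C7-O2 came out 0.41 Å too short. The remaining three bonds of the step come to O9-H2 measuring 1.57 Å, O2-H2 measuring 1.03 Å and C7-N8 measuring 2.14 Å.

Which motions carry the imaginary mode? C7-O2 makes up 53% of the stretching of the several forming and breaking bonds in the imaginary mode, and C7-N8 makes up 25% of the stretching of the several forming and breaking bonds in the imaginary mode.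

Where does the charge sit, and which orbital pair lies closer? The bond orders are of Wiberg's kind, in the IAO basis and the charges are IAO charges, at B3LYP-D3(BJ)/def2-SVP. O9 carries -0.39 e on O9 at the reactant end of the path and -0.68 e on O9 at the transition state. C7 carries 0.27 e on C7 at the reactant end of the path and 0.39 e on C7 at the transition state. Between the two molecules, partner A has given up 0.04 e of charge at the transition state. For the frontier orbitals, the gap from the HOMO of partner B to the LUMO of partner A at B3LYP-D3(BJ)/def2-SVP, 6.8 eV, is smaller than the gap from the HOMO of partner A to the LUMO of partner B at B3LYP-D3(BJ)/def2-SVP, 7.6 eV.

How far has each bond come at the saddle point? At N8 the computed values are a bond order of 0.83 for C6-N8 at the transition state and a bond order of 0.24 for C7-N8. Around H2 and O2 the structure has a bond order of 0.68 for O2-H2, a bond order of 0.19 for O9-H2 and a bond order of 0.14 for C7-O2. The carbonyl bond has a bond order of 1.24 for C6-O9. In terms of progress, C6-N8 has made 83% of its change in bond order, and C7-N8 has made 78% of its change in bond order. Around the water, C7-O2 has made 15% of its change in bond order, O9-H2 has made 22% of its change in bond order and O2-H2 has made 22% of its change in bond order. The several forming and breaking bonds have made 44% of their change in bond order on average. The blind forecast that the transition state would be central holds: the saddle point is central.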